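Bonds to make in `C1CC1[N+:3](=[CH2:2])[O-:5].FC(F)(F)[C:8]#[N:9]>>FC(F)(F)[C:8]1=[N:9][CH2:2][N:3](C2CC2)[O:5]1`: C2-N9 and O5-C8. As drawn, from left to right, this step is a 1,3-dipolar cycloaddition of a nitrone to a cyano group. The nitrone puts three atoms in line, C2, N3 and O5. C2 is a methylene end, with two hydrogens and a double bond to N3. N3 carries the formal positive charge and a cyclopropyl group, and O5, bonded to N3, carries the formal negative charge. The other molecule has a triple bond between C8 and N9, with a trifluoromethyl group on C8 and nothing further on N9. No atom leaves its partner in this step: C2-N3 drops to a single bond and N9-C8 drops to a double bond. The product is a five-membered ring, running C8, N9, C2, N3, O5, and O5-C8 closes it. N3 and O5 are formally neutral in the product. C8 bears O5, N9 and the trifluoromethyl group, and N3 bears C2, O5 and the cyclopropyl group. One level serves throughout, B3LYP-D3(BJ)/def2-SVP, and the energies are electronic; a barrier is counted from the separated molecules; the structures are the gas-phase ones throughout, and a solvent model is laid on them in single-point calculations. The barrier of this step is 3.2 kcal/mol in the gas phase, 3.8 kcal/mol in a conductor-like polarizable continuum model of toluene, a shift of +0.6 kcal/mol with the change of medium. Taking the 56 counted steps of the class together, this change of medium moves the barrier by +2.2 kcal/mol in the median; +0.9 kcal/mol to +3.3 kcal/mol covers eight of ten steps; this step, itself counted, lies below that span. Turning to a further step of this class, the barrier in the gas phase plus 2.2 kcal/mol serves as the estimate of the one in the conductor-like model of toluene, in most cases within 1.3 kcal/mol (so far does the span reach from its median); that margin is on the change of medium alone; the margin of this class is larger than half of its median shift (1.3 kcal/mol against 2.2 kcal/mol): in eight of ten counted steps the barrier shifts the same way, by +0.9 kcal/mol at one end and +3.3 kcal/mol at the other. With this step's own numbers the rule reads 3.2 kcal/mol plus 2.2 kcal/mol, or 5.4 kcal/mol; the barrier computed in the conductor-like model of toluene is 3.8 kcal/mol, so that 1.6 kcal/mol lies between the two, outside the margin; with nothing added the gap would be 0.6 kcal/mol: on this step the rule does worse than leaving the barrier as it is.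

How often such an estimate holds was counted on some computed cases of the class; for further cases it may hold less often.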